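As drawn in `C[N-:8][N+:2]#[C:7]C(F)(F)F.FC(F)C[C:3]#[CH:1]>>C[n:8]1[n:2][c:7](C(F)(F)F)[cH:1][c:3]1CC(F)F`, a methyl group sits on N8 and a trifluoromethyl group on C7, while C3 of the alkyne carries a difluoroethyl chain and C1 carries a hydrogen. C7 is joined to C1 and N8 to C3, so two bonds form and a ring of five atoms closes in the product `Cn1nc(C(F)(F)F)cc1CC(F)F`. The step drawn here, read from left to right, is a 1,3-dipolar cycloaddition of a nitrile imine to an alkyne.

The forecaster judged the dipole reactive. It reasoned that the trifluoromethyl group on C7 would make the dipole more electrophilic and would help it react with the alkyne. The forecaster assumed that the functional would give slightly high barriers. The forecaster expected a strongly exothermic step, since two pi bonds would be traded for two sigma bonds and a new aromatic sextet would appear.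

Numbers now enter the reasoning, and energies are given in electronic energy at ωB97M-V/def2-TZVP//B3LYP-D3(BJ)/def2-SVP in the gas phase and a barrier is counted from the separated molecules, unless something else is named. The calculation assigns the step a barrier of 7.7 kcal/mol above the separated molecules, in electronic energy at ωB97M-V/def2-TZVP//B3LYP-D3(BJ)/def2-SVP in the gas phase. The blind forecast of 12.0 kcal/mol for the barrier in electronic energy above the separated molecules at ωB97M-V/def2-TZVP//B3LYP-D3(BJ)/def2-SVP in the gas phase lies 4.3 kcal/mol over the calculated value.

The same saddle point can be quoted in other kinds of energy. Zero-point energy is the opening correction, and with it the step has a barrier of 8.1 kcal/mol above the separated molecules, in electronic energy with zero-point energy at ωB97M-V/def2-TZVP//B3LYP-D3(BJ)/def2-SVP in the gas phase. The thermal step to enthalpy is next: the barrier, counted from the separated molecules, moves by 0.3 kcal/mol when enthalpy takes the place of electronic energy at B3LYP-D3(BJ)/def2-SVP in the gas phase: the two values count as about the same. Free energy comes after that, and the barrier, counted from the separated molecules, rises by 13.2 kcal/mol when free energy (harmonic, 1 atm) takes the place of electronic energy at B3LYP-D3(BJ)/def2-SVP in the gas phase. The treatment of low modes gives a barrier of 21.7 kcal/mol above the separated molecules, in free energy (low modes after Grimme, 1 atm) at ωB97M-V/def2-TZVP//B3LYP-D3(BJ)/def2-SVP in the gas phase.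

The standard state of a free energy for dissolved species is a concentration of unit molarity for each species. On that standard state the step has a barrier of 19.0 kcal/mol above the separated molecules, in free energy (harmonic, 1 M) at ωB97M-V/def2-TZVP//B3LYP-D3(BJ)/def2-SVP in the gas phase. The low-mode treatment then gives a barrier of 19.8 kcal/mol above the separated molecules, in free energy (low modes after Grimme, 1 M) at ωB97M-V/def2-TZVP//B3LYP-D3(BJ)/def2-SVP in the gas phase.

The path leads on to the pyrazole ring of the product. The step has a -114.3 kcal/mol reaction energy between the minima at the two ends of the path, in electronic energy at ωB97M-V/def2-TZVP//B3LYP-D3(BJ)/def2-SVP in the gas phase. The geometry method gives a -111.6 kcal/mol reaction energy between the minima at the two ends of the path, in electronic energy at B3LYP-D3(BJ)/def2-SVP in the gas phase. The step also shows a -119.1 kcal/mol reaction energy between the separate, relaxed molecules of the two sides, in electronic energy at ωB97M-V/def2-TZVP//B3LYP-D3(BJ)/def2-SVP in the gas phase. The blind forecast of -68.0 kcal/mol for the reaction energy in electronic energy between the separate, relaxed molecules of the two sides at ωB97M-V/def2-TZVP//B3LYP-D3(BJ)/def2-SVP in the gas phase lies 51.1 kcal/mol over the calculated value.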